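Notes to self, groups off the drawing: `CCO[C:1]1=[C:3](C(=O)OC)[CH2:4][S:9](=O)(=O)[CH2:6]1>>CCO[C:1]([C:3](C(=O)OC)=[CH2:4])=[CH2:6].O=[S:9]=O`. C1 carries an ethoxy group through its oxygen, and C3 carries a methyl ester through the ester's carbonyl carbon. C1 and C3 are the two carbons of the ring's double bond, C3-C1. C4 is a methylene carbon bonded to C3 and S9; C6 is a methylene carbon bonded to C1 and S9. S9 is a sulfone sulfur: two doubly bonded oxygens, plus C4 and C6 as its two carbon neighbours. The reactant is a single five-membered ring made of four carbons and one sulfur. The ring opens at the sulfur: C4-S9 breaks and C6-S9 breaks, and S9 leaves with both its oxygens as a separate molecule of sulfur dioxide. What is new in the open-chain product is its pair of carbon-carbon double bonds: C4-C3 rises to a double bond, C1-C6 rises to a double bond, and C3-C1 drops to a single bond. C4 and C6 now each stand as a methylene end, with S9 gone from both.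

As drawn, this reaction is a cheletropic loss of sulfur dioxide from a 3-sulfolene to a diene; a card (the numbers of one class's reactions, counted together) of that class is counted over 32 such reactions that we have computed ourselves; all of them start from a 3,4-disubstituted 3-sulfolene with a methoxy, methoxycarbonyl, phenyl or trifluoromethyl group on a double-bond carbon of the ring; in all they have 14 to 20 non-hydrogen atoms. From member to member of the card the group on the other double-bond carbon changes. The level is ωB97M-V/def2-TZVP//B3LYP-D3(BJ)/def2-SVP in the gas phase, the energies are electronic, and a barrier counts from the minimum at the reactant end of the path. Eight of ten barriers of the card lie between 33.2 kcal/mol and 35.6 kcal/mol; the median is 33.7 kcal/mol. For a member left out, the estimate by the others' median lies 1.3 kcal/mol from its calculated barrier on the mean; it comes within two kcal/mol for 81% of the members. Left out in its turn, this reaction is given 33.7 kcal/mol. This reaction's own calculation finds a barrier of 33.4 kcal/mol. Among the card's barriers this one lies inside the span that holds eight of ten. Estimate and calculation lie 0.3 kcal/mol apart, the estimate too high; on the mean the card errs by 1.3 kcal/mol, so this miss is the smaller. The two breaking bonds go by length on the card: the shorter of each reaction with the shorter ones, the longer with the longer; at the saddle point, in eight of ten of the card's reactions the shorter breaking bond (C6-S9 here) measures between 2.09 Å and 2.30 Å; the card's estimate is 2.23 Å, the calculated length 2.09 Å; in eight of ten of the card's reactions the longer breaking bond (C4-S9 here) measures between 2.35 Å and 2.45 Å; the card's estimate is 2.40 Å, the calculated length 2.45 Å.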